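The ring of atoms in which the bonds change can be read off this reaction: `CC(=O)/[CH:5]=[N+:7](/C)[O-:4].FC(F)[C:3]#[CH:6]>>CC(=O)[C@@H:5]1[N:7](C)[O:4][CH:6]=[C:3]1C(F)F`. At the saddle point the reacting atoms C5, N7, O4, C6 and C3 form a ring of five. The step drawn here, read from left to right, is a 1,3-dipolar cycloaddition of a nitrone to an alkyne.

Which bonds have to change? On the left, C5 carries a carbonyl group and is double-bonded to N7. N7 carries a methyl group and a positive formal charge, and it is bonded to O4, which has a negative formal charge. The second molecule has the triple bond C3-C6, with a difluoromethyl group on C3 and a hydrogen on C6. Two bonds form, C5-C3 and O4-C6. C5-N7 drops to a single bond, and C3-C6 is drawn as a double bond on the right.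

Where was the saddle point found? It was optimised at B3LYP-D3(BJ)/def2-SVP, as were the minima on both sides. The structure at the saddle point is s-trans: the oxygen of the carbonyl group on C5 stands on the side of its bond to C5 away from the double bond C5-N7. Every other level here is a single point on those geometries.

What does each of the other levels do to the barrier, and how high is the barrier at each? Both questions stay open until the numbers arrive. Energies are given in electronic energy at B3LYP-D3(BJ)/def2-SVP in the gas phase and a barrier is counted from the separated molecules, unless something else is named. The levels come in the order B3LYP/def2-SVP, M06-2X/6-311+G(d,p), ωB97X-D/6-311+G(d,p).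

For the first name, the calculation has it that going from B3LYP-D3(BJ)/def2-SVP to B3LYP/def2-SVP//B3LYP-D3(BJ)/def2-SVP, in electronic energy in the gas phase, raises the barrier, counted from the separated molecules, by 8.0 kcal/mol. Turning to the second name, going from B3LYP-D3(BJ)/def2-SVP to M06-2X/6-311+G(d,p)//B3LYP-D3(BJ)/def2-SVP, in electronic energy in the gas phase, raises the barrier, counted from the separated molecules, by 2.9 kcal/mol. With the third name, going from B3LYP-D3(BJ)/def2-SVP to ωB97X-D/6-311+G(d,p)//B3LYP-D3(BJ)/def2-SVP, in electronic energy in the gas phase, raises the barrier, counted from the separated molecules, by 5.0 kcal/mol.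

How high, then, is the barrier at each level? The calculation gives a barrier of 3.9 kcal/mol at B3LYP-D3(BJ)/def2-SVP in the gas phase, in electronic energy, above the separated molecules. The same saddle point carries a barrier of 11.9 kcal/mol at B3LYP/def2-SVP//B3LYP-D3(BJ)/def2-SVP in the gas phase, in electronic energy, above the separated molecules. Next comes a barrier of 6.8 kcal/mol at M06-2X/6-311+G(d,p)//B3LYP-D3(BJ)/def2-SVP in the gas phase, in electronic energy, above the separated molecules. The last entry is a barrier of 8.9 kcal/mol at ωB97X-D/6-311+G(d,p)//B3LYP-D3(BJ)/def2-SVP in the gas phase, in electronic energy, above the separated molecules.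

What lies between the two sides of the step? The calculation puts the ring product at a -53.3 kcal/mol reaction energy at B3LYP-D3(BJ)/def2-SVP in the gas phase, in electronic energy, between the separate, relaxed molecules of the two sides. Alongside it stands a -46.4 kcal/mol reaction energy at B3LYP/def2-SVP//B3LYP-D3(BJ)/def2-SVP in the gas phase, in electronic energy, between the separate, relaxed molecules of the two sides. Then there is a -54.5 kcal/mol reaction energy at M06-2X/6-311+G(d,p)//B3LYP-D3(BJ)/def2-SVP in the gas phase, in electronic energy, between the separate, relaxed molecules of the two sides. The series closes with a -53.4 kcal/mol reaction energy at ωB97X-D/6-311+G(d,p)//B3LYP-D3(BJ)/def2-SVP in the gas phase, in electronic energy, between the separate, relaxed molecules of the two sides.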